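The bonds that have to change in `Cl[C@H:5]1[CH2:9][C:3](c2ccccc2)=[N:4]1>>Cl/[CH:5]=[N:4]/[C:3](c1ccccc1)=[CH2:9]` are four. C9-C5 breaks. C9-C3 rises to a double bond and N4-C5 rises to a double bond, while C3-N4 drops to a single bond. No bond forms between atoms that were apart in the reactant.

The reactant holds a four-membered ring with one nitrogen atom in it. C3 carries the phenyl group and is doubly bonded to N4. C5 carries the chlorine atom and one hydrogen atom, and sits between N4 and C9. C9 is a methylene group joined to C3 and C5. In the product the ring is gone: the chain runs from the chlorine atom through C5, N4 and C3 to C9, which is now a methylene end. N4 keeps both of its neighbours, C3 and C5. The phenyl group stays on C3 and the chlorine atom stays on C5. The step drawn here, read from left to right, is a four-electron ring opening of a 1-azetine.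

Two conventions hold for everything that comes from here on. The level is B3LYP-D3(BJ)/def2-SVP in the gas phase and the energies are given in electronic energy, unless something else is named; a barrier is counted from the minimum at the reactant end of the path. By bond order is meant the Wiberg bond order in the IAO basis.

C9 and C5 are the ring atoms that come apart. The bond to look at is C9-C5, the one that breaks. 2% into the stretch of the path in which the bonds change, the electronic energy at B3LYP-D3(BJ)/def2-SVP in the gas phase stands at 12.0 kcal/mol above the minimum at the reactant end of the path; C9-C5 is 1.68 Å long (bond order 0.93).

Where on the path does the transition state lie? The transition state lies at 40% of the stretch of the path in which the bonds change. Judged by how far the bond changes have come, the transition state is central.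

In how many stages does the path run? The path runs in one stage.

How high is the transition state? The climb to it comes to a 29.7 kcal/mol barrier in electronic energy above the minimum at the reactant end of the path at B3LYP-D3(BJ)/def2-SVP in the gas phase. Beside it stands a 33.4 kcal/mol barrier in electronic energy above the minimum at the reactant end of the path at ωB97M-V/def2-TZVP//B3LYP-D3(BJ)/def2-SVP in the gas phase.

At which point of the stretch does C9-C5 reach the middle of its change? C9-C5 reaches half of its change at 42% of the stretch of the path in which the bonds change.

Turn once more to C9-C5, the bond between the methylene carbon C9 and the chlorine-bearing C5. 51% into the stretch of the path in which the bonds change, the electronic energy at B3LYP-D3(BJ)/def2-SVP in the gas phase stands at 27.6 kcal/mol above the minimum at the reactant end of the path; C9-C5 is 2.19 Å long (bond order 0.37). At 51% of that stretch the path is not yet at its end: the energy there lies 32.1 kcal/mol above the minimum at the product end of the path. The step comes out with a -4.5 kcal/mol reaction energy in electronic energy between the minima at the two ends of the path at B3LYP-D3(BJ)/def2-SVP in the gas phase.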